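`[H]/N=[CH:9]\[C:8](=N/[H])[NH:5]/[N:4]=N\C`

Four atoms make up the ring of reacting atoms at the saddle point of this step, C9, C8, N5 and N4, and the reaction as drawn is `[H]/N=[CH:9]\[C:8](=N/[H])[NH:5]/[N:4]=N\C>>[H]/N=[CH:9]\[N:4]=N\C.N=[C:8]=[NH:5]`. What changes in this step is this: a carbon-nitrogen bond forms, a carbon-carbon bond breaks, a nitrogen-nitrogen bond breaks and a carbon-nitrogen single bond becomes a double bond; the class of this step holds steps that start from one molecule, taken from a public data set and computed anew, that share one pattern of such changes with it. Of a structure only the changing bonds, and which of them have an atom in common, decide on membership; 9 non-hydrogen atoms is the largest member's size. The reactant, `[H]/N=[CH:9]\[C:8](=N/[H])[NH:5]/[N:4]=N\C`, is an open chain. C9 carries one hydrogen and a double bond to an imine nitrogen, which bears a hydrogen of its own. A single bond joins C9 to C8. C8 carries another imine nitrogen, also with a hydrogen on it, and a single bond to N5. N5 carries one hydrogen and a single bond to N4. N4 has a double bond to a further nitrogen, and that nitrogen bears the methyl group. Two bonds break, C8-C9 and N5-N4, one bond forms, C9-N4, and N5-C8 rises to a double bond. One molecule gives two. In `[H]/N=[CH:9]\[N:4]=N\C` the new bond is the single bond C9-N4: C9 now bears its imine nitrogen, its hydrogen and N4, and N4 bears C9 where it bore N5. In `N=[C:8]=[NH:5]`, C8 bears two double bonds, one of them to N5, and these two nitrogens are its only partners. N5 now bears C8 and its hydrogen. The two barriers told here count from the minimum at the reactant end of the path; in this class one molecule passes through the saddle point; all at B3LYP-D3(BJ)/def2-SVP, geometries and harmonic frequencies too, as an ideal gas at 298.15 K and 1 atm. From electronic to Gibbs free energy a barrier adds three changes: zero-point energy, thermal enthalpy, and entropy times minus the temperature. -2.1 kcal/mol: that is the correction of this step, whose barrier is 69.2 kcal/mol in electronic energy and 67.1 kcal/mol in free energy. -2.7 kcal/mol is the median correction over 55 of the class's steps, and -4.3 kcal/mol to -1.0 kcal/mol holds four in five of them; the step told here lies inside that range. With only the electronic barrier of a further step in hand: take off 2.7 kcal/mol, keep 1.7 kcal/mol as margin; at least four of five counted steps lay inside. 69.2 kcal/mol less 2.7 kcal/mol leaves 66.5 kcal/mol; computed: 67.1 kcal/mol; the gap, 0.6 kcal/mol, lies inside the margin.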